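How much does the barrier of this step depend on the method of calculation, and what do I allow for on the next step of its kind?

Let us begin with the reaction as drawn: `Clc1cccc([CH2:2]/[CH:8]=[CH:9]\[CH:5]=[CH:6]/[CH:11]=[CH2:7])c1>>Clc1cccc(/[CH:2]=[CH:8]/[CH:9]=[CH:5]\[CH:6]=[CH:11]/[CH3:7])c1`. The step drawn here, read from left to right, is a [1,7]-sigmatropic hydrogen shift.

Look at the groups around the two reacting carbons. C2 is a methylene carbon: it carries H2, one further hydrogen, the aromatic ring and the chain atom C8. The aromatic ring is a benzene ring with chlorine meta to C2, and the chlorine stands on no reacting atom. C7, at the other end of the chain, is a terminal methylene carbon, doubly bonded to C11 and bearing two hydrogens. Between these ends the reactant is an open chain of seven carbons, in the order C2, C8, C9, C5, C6, C11, C7, with three double bonds alternating with single bonds: C8-C9, C5-C6 and C11-C7. C8-C9 and C5-C6 are both drawn cis. Each inner carbon of the chain bears one hydrogen and no other substituent.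

Now the changes. H2-C2 breaks and H2-C7 forms, so H2 passes from one end of the chain to the other. C8-C9, C5-C6 and C11-C7 each drops to a single bond, and C2-C8, C9-C5 and C6-C11 each rises to a double bond. No ring forms or opens.

The product has a methyl group at C7, and C2 now bears the aromatic ring and one hydrogen. The new double bond C2-C8 is drawn trans, and the new double bonds C9-C5 and C6-C11 are drawn cis.

Barriers from the reactant at its lowest located minimum, in electronic energy, in the gas phase, on geometries optimised at B3LYP-D3(BJ)/def2-SVP. Between M06-2X/def2-TZVP and ωB97M-V/def2-TZVP this step's barrier moves by +1.6 kcal/mol: from 23.4 kcal/mol to 25.0 kcal/mol. Over 210 steps of the class, computed alike, that change has a median of +1.3 kcal/mol; its middle eight tenths run from +0.7 kcal/mol to +1.8 kcal/mol: this step lies inside that span. A next step of this class computed alike: its barrier at M06-2X/def2-TZVP plus the class's median, give or take 0.6 kcal/mol, is what to expect at ωB97M-V/def2-TZVP: it held in eight of ten or more of these steps. For this step too the sum came within the allowance: 24.7 kcal/mol, 0.3 kcal/mol from its barrier at ωB97M-V/def2-TZVP; taken as it is, the barrier at M06-2X/def2-TZVP misses that at ωB97M-V/def2-TZVP by 1.6 kcal/mol; this step is one of the 210 steps counted.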